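`c1ccc([N+:5](=[CH2:4])[O-:6])cc1.C[C:7]#[C:1]C>>C[C:7]1=[C:1](C)[O:6][N:5](c2ccccc2)[CH2:4]1`

`C1CC1[N+:5](=[CH2:4])[O-:6].C[C:7]#[C:1]C>>C[C:7]1=[C:1](C)[O:6][N:5](C2CC2)[CH2:4]1`

Taken from left to right as drawn, each of the two reactions is a 1,3-dipolar cycloaddition of a nitrone to an alkyne.

One swap separates the two drawings: where the phenyl member has a phenyl ring on N5, the cyclopropyl member has a cyclopropyl ring. The rest of this account goes for both members. Left-hand side: two separate molecules. One is the nitrone, with the methylene carbon C4 double-bonded to N5, N5 formally positive, and O6 on N5 with a formal negative charge. The other is the alkyne, with C7 and C1 triple-bonded and a methyl group on each. Right-hand side: one neutral molecule with a five-membered ring, running N5, O6, C1, C7, C4 and back to N5. New on that side are two single bonds: C4-C7 forms, joining the methylene carbon to one alkyne carbon, and O6-C1 forms, joining the oxygen to the other. Gone are one bond of the triple bond and one of the double bond: C7-C1 drops to a double bond, and C4-N5 drops to a single bond. The formal charges on N5 and O6 are gone as well. The changed group sits directly on N5 on both sides, one of the atoms whose bonds change; on the right-hand side N5 is the ring atom between O6 and C4.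

A difference of 1.0 kcal/mol or less is too close to call; above that, the lower reaction energy is the more negative or less positive one; the reaction energies compared are electronic ones, from the single level B3LYP-D3(BJ)/def2-SVP; the same structures, those optimised in the gas phase, are used in both media; a reaction energy is, for both members, the difference between the separate, relaxed molecules of the two sides, left-hand side subtracted from right-hand side.

Taken in the gas phase, the reaction energy is -53.2 kcal/mol in the phenyl member's case and -48.0 kcal/mol in the cyclopropyl member's; the phenyl member's reaction energy is the lower of the two, by 5.2 kcal/mol.

The reaction energies in a conductor-like polarizable continuum model of acetonitrile are -48.6 kcal/mol (the phenyl member) and -43.7 kcal/mol (the cyclopropyl member); the difference comes to 4.9 kcal/mol, and the lower value belongs to the phenyl member.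

Subtracting the phenyl member's reaction energy from the cyclopropyl member's gives the energy of a formal exchange: the cyclopropyl member's reaction forwards, the phenyl member's backwards.

The phenyl member's reaction energy shifts by +4.6 kcal/mol between the gas phase and the conductor-like model of acetonitrile; the cyclopropyl member's shifts by +4.3 kcal/mol; the difference reads +5.2 kcal/mol in the gas phase and +4.9 kcal/mol in the conductor-like model of acetonitrile and so changes by 0.3 kcal/mol.

In this class, where 482 pairs of 461 reactions are counted, 0.4 kcal/mol is the median size of a difference's change, 5.3 kcal/mol that of a reaction energy's shift; in eight pairs out of ten the change is 0.9 kcal/mol or less; a lower member is named in the gas phase in 315 pairs; in the conductor-like model of acetonitrile that member stays lower in 285, gives way in none, and the call is too close in 30; this pair was itself counted for the class.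

For one more pair from the class, carry the difference in the gas phase over unchanged; eight times out of ten the difference in the conductor-like model of acetonitrile lies within 0.9 kcal/mol of that; of the 315 ranked pairs the ranking survives in 285; for a single reaction energy the median shift is 5.3 kcal/mol: at least twice a difference's 0.4 kcal/mol; what is measured is the change of medium, not the error of the continuum model.

The rule, applied to this pair, misses by 0.3 kcal/mol, within the 0.9 kcal/mol allowed; the phenyl member stays the lower member, in the gas phase and in the conductor-like model of acetonitrile.

How often such an estimate holds was counted on some computed cases of the class; for further cases it may hold less often.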